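Fluorine and an aryl ring sit on the five-membered ring of `COC(=O)c1ccc([C:9]2=[C:3](F)[C:7](=[O:1])[C:2](=[O:4])[O:8]2)cc1`. C3 bears the fluorine, and C9 bears the aryl ring with its para ester group. C7 carries O1 as a carbonyl, and its neighbour C2 carries O4 as another. The ring oxygen O8 links C2 to C9.

What does the step do to this ring? The reaction as drawn is `COC(=O)c1ccc([C:9]2=[C:3](F)[C:7](=[O:1])[C:2](=[O:4])[O:8]2)cc1>>COC(=O)c1ccc([C:9]([C:3](F)=[C:7]=[O:1])=[O:8])cc1.[C-:2]#[O+:4]`.

The step drawn here, read from left to right, is a loss of carbon monoxide from a furan-2,3-dione to an alpha-oxoketene.

Two bonds break, O8-C2 and C2-C7, and C2 leaves with O4. C7-C3 rises to a double bond, C3-C9 drops to a single bond and O8-C9 rises to a double bond.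

What should this cost? From the structures one would expect both ring bonds at C2 to stretch at once. The forecaster thought that the adjacent carbonyls and the enol ether character of C9 should weaken C2-C7. It reasoned that the forming ketene should gain from conjugation with the new aroyl carbonyl. The departing fragment should also profit from its growing triple bond.

What should the balance of the whole step be? The forecaster reasoned that the cost of the two broken ring bonds should be repaid by the triple bond, the conjugated aryl ketone and the relief of the adjacent ring carbonyls. The forecaster judged ketenes to be moderately high in energy, so the net change should stay close to even, slightly on the products' side.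

How high is the barrier? Energies are given in electronic energy at ωB97M-V/def2-TZVP//B3LYP-D3(BJ)/def2-SVP in the gas phase, unless something else is named, and a barrier is counted from the reactant at its lowest located minimum.

The calculation gives a barrier in electronic energy above the reactant at its lowest located minimum at ωB97M-V/def2-TZVP//B3LYP-D3(BJ)/def2-SVP in the gas phase that comes to 33.2 kcal/mol. On this quantity, the blind forecast of 34.0 kcal/mol for the barrier in electronic energy above the reactant at its lowest located minimum at ωB97M-V/def2-TZVP//B3LYP-D3(BJ)/def2-SVP in the gas phase was 0.8 kcal/mol too high, which counts as a hit.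

What do other levels give on the same structures? On the geometries optimised at B3LYP-D3(BJ)/def2-SVP, the saddle point's and those of the minima on both sides, the barrier in electronic energy above the reactant at its lowest located minimum in the gas phase comes to 35.9 kcal/mol at B3LYP-D3(BJ)/def2-SVP, 36.4 kcal/mol at M06-2X/6-31G(d), 35.0 kcal/mol at M06-2X/def2-TZVP and 33.2 kcal/mol at ωB97M-V/def2-TZVP.

Set against B3LYP-D3(BJ)/def2-SVP, M06-2X/6-31G(d)//B3LYP-D3(BJ)/def2-SVP moves the barrier, counted from the reactant at its lowest located minimum, by 0.5 kcal/mol, which counts as about the same, both in electronic energy in the gas phase.

Set against B3LYP-D3(BJ)/def2-SVP, M06-2X/def2-TZVP//B3LYP-D3(BJ)/def2-SVP moves the barrier, counted from the reactant at its lowest located minimum, by 0.9 kcal/mol, which counts as about the same, both in electronic energy in the gas phase.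

Where does the step lead? The path ends with a reaction energy in electronic energy between the minima at the two ends of the path at ωB97M-V/def2-TZVP//B3LYP-D3(BJ)/def2-SVP in the gas phase that comes to 21.4 kcal/mol.

The same two ends show a reaction energy in electronic energy between the minima at the two ends of the path at B3LYP-D3(BJ)/def2-SVP in the gas phase that comes to 28.2 kcal/mol.

The products, once apart, give a reaction energy in electronic energy between the separate, relaxed molecules of the two sides at ωB97M-V/def2-TZVP//B3LYP-D3(BJ)/def2-SVP in the gas phase that comes to 23.4 kcal/mol.

The blind forecast of -2.0 kcal/mol for the reaction energy in electronic energy between the separate, relaxed molecules of the two sides at ωB97M-V/def2-TZVP//B3LYP-D3(BJ)/def2-SVP in the gas phase was 25.4 kcal/mol too low.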